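How high is the barrier for this step at rhodium? We put the step on the board and keep a finger on each labelled atom as we go: `[Rh+2:3]<-1<-2<-3<-4(<-[n:2]5nc6N(c7ccc(cc7)C)CCn6c(=O)c5-c5scc[cH:4]5)([O:1]C(C(C)(C)C)=[O:6])<-[c]5([c]1([c]2([c]4([c-]53C)C)C)C)C>>[Rh+2:3]1<-2<-3<-4<-5(<-[O:1]=C(C(C)(C)C)[OH:6])(<-[c]6([c-]2(C)[c]5([c]4(C)[c]36C)C)C)<-[n:2]2c(-c3[c:4]1ccs3)c(n1CCN(c1n2)c1ccc(C)cc1)=O`

The neural network potential OrbMol v2 supplied both geometries and energies. The ligands on Rh3 at the start include pentamethylcyclopentadienyl and pivalate. We also find N2 on Rh3, and N2 belongs to a fused ring system that carries a carbonyl group and, on a ring nitrogen, a methylphenyl group. The carbon beside N2 holds a thiophene ring, and C4 is the thiophene carbon that carries H4, next to the carbon joined to the fused system. The pivalate reaches Rh3 through O1, and O6 is its other oxygen. What happens here is a carbon-hydrogen cleavage at rhodium in which a bound carboxylate takes the hydrogen. By the drawing, Rh3-C4 and H4-O6 form, and C4-H4 breaks. After the step, Rh3, N2 and C4 share a new ring that runs through the two carbons between N2 and C4.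

The drawing leaves questions open, and we take them one at a time. Does C4 already reach the metal at the start? Though it is not drawn, at the start C4 is in contact with Rh3. How far along is the hydrogen at the saddle point, and how does the metal follow? Rh3-C4 passes from 2.54 Å before the step to 2.21 Å at the saddle point and to 2.05 Å after the step. C4-H4 is 1.09 Å before the step and 1.33 Å in the transition structure. H4-O6 is 1.31 Å at the transition state and 0.98 Å after the step. Does H4 travel in a line between C4 and O6? The angle C4-H4-O6 measures 165° in the transition state. Does the pivalate keep its hold through O1? Rh3-O1 passes from 2.06 Å through 2.10 Å at the saddle point to 2.17 Å. What do the angles at the metal look like? At the saddle point the angle N2-Rh3-C4 is 77°, after the step 78°, and at the transition state the angle O1-Rh3-C4 comes to 100°.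

Now we turn to the energies. OrbMol v2 was fitted to ωB97M-V/def2-TZVPD, and a small network taught at that level on like steps corrected the electronic energies. The complex is a singly charged cation, treated without a counterion. Barriers start from the first minimum, in gas-phase electronic energy. The step costs a 7.4 kcal/mol barrier. The path was followed from a single starting conformer. Which form serves as our zero? The barrier is counted from the form with a free carboxylate arm, not from the chelate. The end lies 8.9 kcal/mol below the start, which leaves a barrier of 16.3 kcal/mol for the way back. What does the scale leave out? Zero-point energy is missing from the electronic energies, while a hydrogen moves in this step. Just this one step of the cycle was computed.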